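Which bonds change in `[CH:6]#[N+:4][CH2-:2].CC(C)[C:3]#[C:1]C>>CC(C)[C:3]1=[C:1](C)[CH2:2][N:4]=[CH:6]1`, and what does its barrier say for a next step of its class?

C6-C3 and C2-C1 are the two bonds that have to be made. As drawn, from left to right, this step is a 1,3-dipolar cycloaddition of a nitrile ylide to an alkyne. The ylide `[CH:6]#[N+:4][CH2-:2]` carries a formal positive charge on N4 and a formal negative charge on its methylene end, C2, while C6 at the other end bears one hydrogen. The alkyne `C[C:1]#[C:3]C(C)C` is unsymmetrical: C3 bears an isopropyl group and C1 a methyl group. No bond has to break outright: the triple bond C3-C1 becomes a double bond, and the carbon-nitrogen triple bond at C6 becomes a double bond too. The product `C[C:1]1=[C:3](C(C)C)[CH:6]=[N:4][CH2:2]1` is a neutral five-membered ring of C3, C1, C2, N4 and C6, with C2 now a ring methylene.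

Geometries from B3LYP-D3(BJ)/def2-SVP; on them electronic energies in the gas phase, barriers from the separated molecules. 12.7 kcal/mol at M06-2X/def2-TZVP, 12.1 kcal/mol at ωB97M-V/def2-TZVP: this step's barrier moves by -0.6 kcal/mol between the two. For that change the class's median is -0.4 kcal/mol over 143 steps computed alike; eight of ten lie between -0.7 kcal/mol and 0.0 kcal/mol; this step lies inside that span. In the median the class hardly moves, by -0.4 kcal/mol: what matters is the allowance; for a next step of this class computed alike, add the class's median to its barrier at M06-2X/def2-TZVP and allow 0.4 kcal/mol either way for the barrier at ωB97M-V/def2-TZVP: in the class itself that held for eight of ten or more of the steps. If nothing is added, this step's barrier at M06-2X/def2-TZVP is 0.6 kcal/mol off the one at ωB97M-V/def2-TZVP; with the median added the sum reads 12.3 kcal/mol and misses by 0.2 kcal/mol: within the allowance. This step is itself among the 143 steps counted.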